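What could the forecaster see, and what could it not? It had the structures, the bonds that change, the level and the medium; it had no number from the calculation. The step as drawn is `C/[C:4](=[S+]/[C-:9](c1ccoc1)c1ccoc1)[CH3:7]>>C[C:4](S[CH:9](c1ccoc1)c1ccoc1)=[CH2:7]`.

The step drawn here, read from left to right, is a 1,4-shift of a hydrogen in a thiocarbonyl ylide, from an alkyl group on one ylide carbon to the other ylide carbon, giving a vinyl sulfide.

What can be read off the drawing? In the reactant, C4 carries C7 and a second methyl group, and it is doubly bonded to a positively charged sulfur. That sulfur is also bound to C9, which bears a formal negative charge and two furan rings. H7 sits on C7. In the product, H7-C7 is broken, H7-C9 has formed, and C7-C4 has risen to a double bond, while the sulfur is neutral and singly bound to C4.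

What could be argued from this alone? The forecaster reasoned that C9 would act as an internal base and pull H7 off C7. It expected a strongly exothermic step, with a neutral product replacing a charge-separated reactant. The forecaster concluded that this driving force would place the transition state early. The forecaster argued that the two furan rings would spread the negative charge on C9 and make it a weaker base. It also expected a bent transfer to push the barrier up. The loss of charge separation should keep that barrier from being high. The forecaster guessed a value for the barrier and a length for each of the two bonds to H7.

Each of those items needs its own number, and the height of the climb is the place to begin. Energies are given in enthalpy at ωB97M-V/def2-TZVP//B3LYP-D3(BJ)/def2-SVP in the gas phase, unless something else is named, and a barrier is counted from the minimum at the reactant end of the path.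

How high is the climb? The calculation gives a barrier in enthalpy above the minimum at the reactant end of the path at ωB97M-V/def2-TZVP//B3LYP-D3(BJ)/def2-SVP in the gas phase that comes to 14.9 kcal/mol. The blind forecast of 20.0 kcal/mol for the barrier in enthalpy above the minimum at the reactant end of the path at ωB97M-V/def2-TZVP//B3LYP-D3(BJ)/def2-SVP in the gas phase came out 5.1 kcal/mol too high.

And what separates the two ends? The path closes with a reaction energy of -31.0 kcal/mol in enthalpy between the minima at the two ends of the path at ωB97M-V/def2-TZVP//B3LYP-D3(BJ)/def2-SVP in the gas phase.

What does the saddle point look like? Take the bond that is being lost. The reactant has an H7-C7 distance of 1.10 Å at the reactant end of the path, and the optimised saddle point has an H7-C7 distance of 1.34 Å at the transition state. The forecast of 1.34 Å for H7-C7 came out exactly right, which counts as a hit.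

The bond being made needs the same two ends of the question. The product has an H7-C9 distance of 1.10 Å at the product end of the path, and the saddle point has an H7-C9 distance of 1.57 Å at the transition state. The forecast of 1.45 Å for H7-C9 came out 0.12 Å too short. H7-C7 at the transition state, 1.34 Å, is shorter than H7-C9, 1.57 Å.

Can distances alone say how far each bond has come? A scale of bond order is needed as well, and charges are IAO charges and bond orders are Wiberg bond orders in the IAO basis, at B3LYP-D3(BJ)/def2-SVP.

What does H7 carry as it moves between the two carbons? It starts with a charge of 0.14 e on H7 at the reactant end of the path and stands at the saddle point with a charge of 0.15 e on H7 at the transition state.

And the bonds themselves? The saddle point has H7-C7 with a bond order of 0.54 and H7-C9 with a bond order of 0.36. Beside them stands C7-C4 with a bond order of 1.38. On the scale from one end of the path to the other, H7-C7 stands at 43% of its change in bond order, and H7-C9 stands at 38% of its change in bond order.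

How does the path get there? Along the path the bonds change in one stage, and along the path H7-C7 and H7-C9 change together. At the transition state, H7-C7 and H7-C9 are about equally far along. On average the two forming and breaking bonds stand at 40% of their change in bond order at the transition state. The blind forecast that the transition state would be early does not hold: the saddle point is central.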